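The forecaster had the two drawn reactants, the two drawn products, the list of bonds that change and the question; it had no energy, no length and no bond order from any calculation. What it could see is quickly told. The first reactant is `C[NH:9][N:8](N)[CH3:3]`, a chain of three nitrogens in which the middle one, N8, carries a methyl group and an amino group and is bonded to N9, which carries its own methyl group. The second reactant is the small diazene `[H]/[N:6]=[N:5]/[H]`. The products are `C[NH:9][NH:5][NH2:6]` and `N[N:8]=[CH2:3]`. Setting the two sides next to each other, N6-H3 forms and N5-N9 forms, while H3-C3 breaks and N9-N8 breaks. In the drawn structures C3-N8 rises to a double bond and N5-N6 drops to a single bond. The reacting atoms H3, C3, N8, N9, N5 and N6 make up a ring of six atoms at the transition state.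

From there the forecaster reasoned toward a barrier. It thought that neither reactant carries a strongly polarising group that could ease the changes. It reasoned that the hydrogen comes off a saturated carbon, that this bond should be strong, and that the neighbouring nitrogen would help it only weakly. The bond N9-N8 was thought to be weak in itself, but the forecaster expected that it would have to stretch a good deal before the new bond to N5 could pay anything back. The nitrogen lone pairs and the new double bond in the product should soften the cost somewhat, the forecaster argued, but the transition state would still stand high above the reactants. On the look of the transition state, the forecaster pictured a central one. It expected N9-N8 to be clearly stretched beyond a normal single bond, and it expected N5-N9 to be still long.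

The energies are electronic energies at B3LYP-D3/TZVP in the gas phase, each side as the set optimised it, each molecule on its own: the energies and the saddle point come from the RGD1 data set, which assigned the saddle point to this reaction with a trained classifier and reports no path followed from it at a DFT level. Ours are the bond orders (Wiberg, IAO basis) and the IAO charges, at B3LYP-D3(BJ)/def2-SVP on the set's geometries.

Take the geometry of the six-atom ring before the energies. For the new nitrogen-nitrogen contact the optimised saddle point has N5-N9 at 1.99 Å at the transition state. On this distance, the forecast of 2.05 Å for N5-N9 is 0.06 Å longer than the calculated value and counts as a hit. The bond that gives way on the other side of N9 appears as N9-N8 at 2.22 Å. The forecast of 1.85 Å for N9-N8 is 0.37 Å shorter than the calculated value. The hydrogen sits between its two partners, with H3-C3 at 1.28 Å and N6-H3 at 1.43 Å.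

The bond orders describe the same picture in another currency. For the two bonds that break, the bond order of N9-N8 at the transition state, 0.33, is smaller than that of H3-C3, 0.54. For the two that form, the bond order of N5-N9 at the transition state, 0.48, is larger than that of N6-H3, 0.36. The two bonds that only change their order show up as C3-N8 with a bond order of 1.21 at the transition state and N5-N6 with a bond order of 1.49.

How much of its change has each bond made at the saddle point? On the nitrogen side, N9-N8 stands at 65% of its change in bond order, and N5-N9 stands at 50% of its change in bond order. On the hydrogen side, H3-C3 stands at 44% of its change in bond order, and N6-H3 stands at 40% of its change in bond order. Between the two breaking bonds, N9-N8 is further along than H3-C3 at the transition state. Over the whole ring, on average the four forming and breaking bonds stand at 50% of their change in bond order at the transition state, and the computed measure of evenness is a synchronicity of 0.89 at the transition state. As to where the saddle point stands between the two sides: the blind forecast that the transition state would be central holds: this is a central transition state.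

Now the energies. Comparing products with reactants, the calculation gives a reaction energy that comes to -14.9 kcal/mol. For the way back it shows a 74.0 kcal/mol reverse barrier above the separate products. In the forward direction the climb comes out as a 59.1 kcal/mol barrier above the separate reactants. Against that figure, the blind forecast of 44.0 kcal/mol for the barrier lies 15.1 kcal/mol under the calculated value. A second calculation, at the more reliable ωB97M-V/def2-TZVP//B3LYP-D3(BJ)/def2-SVP and with each molecule at its lowest located minimum, gives this step a forward barrier of 81.6 kcal/mol.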